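For the step `O=C1CC[N+:6](=[CH2:2])[N-:5]1.CC(=O)O[CH:7]=[CH2:9]>>CC(=O)O[C@H:7]1[CH2:2][N:6]2CCC(=O)[N:5]2[CH2:9]1`, how high is the barrier, and how far does that number differ from one level of theory to another?

In `[CH2:2]=[N+:6]1CCC(=O)[N-:5]1` the methylene carbon C2 is doubly bonded to the positively charged N6, and N6 is bonded to the negatively charged N5. N5 in turn carries the carbonyl carbon of a five-membered ring. In `[CH2:9]=[CH:7]OC(C)=O` the alkene carbon C7 bears the acetoxy group through its oxygen, while C9 is a methylene end with hydrogens alone on it.

As drawn, from left to right, this step is a 1,3-dipolar cycloaddition of an azomethine imine to an alkene.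

The drawn product `CC(=O)O[C@H:7]1[CH2:2][N:6]2CCC(=O)[N:5]2[CH2:9]1` tells which ends meet: C2-C7 forms and N5-C9 forms. In the same step C2-N6 drops to a single bond, and C7-C9 drops to a single bond. A new five-membered ring closes through both nitrogens of the old ring, and the acetoxy group stays on C7, now a ring carbon.

The saddle point and the minima on both sides were optimised at B3LYP-D3(BJ)/def2-SVP, and each other level here is a single point on those geometries. The transition state found there is endo. What barrier belongs to the level of the geometry? What do the single points give for this saddle point? What is the reaction energy at each level, and how far does each barrier stand from the first value?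

Energies are given in electronic energy at B3LYP-D3(BJ)/def2-SVP in the gas phase and a barrier is counted from the separated molecules, unless something else is named. The step has a barrier of 5.7 kcal/mol at B3LYP-D3(BJ)/def2-SVP in the gas phase, in electronic energy, above the separated molecules. A first single point yields a barrier of 4.1 kcal/mol at PBE0-D3(BJ)/def2-SVP//B3LYP-D3(BJ)/def2-SVP in the gas phase, in electronic energy, above the separated molecules. Next comes a barrier of 6.7 kcal/mol at M06-2X/6-31G(d)//B3LYP-D3(BJ)/def2-SVP in the gas phase, in electronic energy, above the separated molecules. A further single point returns a barrier of 11.6 kcal/mol at M06-2X/def2-TZVP//B3LYP-D3(BJ)/def2-SVP in the gas phase, in electronic energy, above the separated molecules. The series closes with a barrier of 9.7 kcal/mol at ωB97X-D/6-311+G(d,p)//B3LYP-D3(BJ)/def2-SVP in the gas phase, in electronic energy, above the separated molecules.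

Now the energy between the two ends of the step, with its two new bonds in place. The level of the geometry has a reaction energy of -42.7 kcal/mol at B3LYP-D3(BJ)/def2-SVP in the gas phase, in electronic energy, between the separate, relaxed molecules of the two sides. The first single point yields a reaction energy of -51.4 kcal/mol at PBE0-D3(BJ)/def2-SVP//B3LYP-D3(BJ)/def2-SVP in the gas phase, in electronic energy, between the separate, relaxed molecules of the two sides. Next stands a reaction energy of -49.4 kcal/mol at M06-2X/6-31G(d)//B3LYP-D3(BJ)/def2-SVP in the gas phase, in electronic energy, between the separate, relaxed molecules of the two sides. Then comes a reaction energy of -42.2 kcal/mol at M06-2X/def2-TZVP//B3LYP-D3(BJ)/def2-SVP in the gas phase, in electronic energy, between the separate, relaxed molecules of the two sides. The series closes with a reaction energy of -46.1 kcal/mol at ωB97X-D/6-311+G(d,p)//B3LYP-D3(BJ)/def2-SVP in the gas phase, in electronic energy, between the separate, relaxed molecules of the two sides.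

That leaves the distance of each barrier from the first value, level by level. Here, going from B3LYP-D3(BJ)/def2-SVP to PBE0-D3(BJ)/def2-SVP//B3LYP-D3(BJ)/def2-SVP, in electronic energy in the gas phase, lowers the barrier, counted from the separated molecules, by 1.6 kcal/mol. Then, going from B3LYP-D3(BJ)/def2-SVP to M06-2X/6-31G(d)//B3LYP-D3(BJ)/def2-SVP, in electronic energy in the gas phase, moves the barrier, counted from the separated molecules, by 1.0 kcal/mol: the two values count as about the same. Next, going from B3LYP-D3(BJ)/def2-SVP to M06-2X/def2-TZVP//B3LYP-D3(BJ)/def2-SVP, in electronic energy in the gas phase, raises the barrier, counted from the separated molecules, by 5.9 kcal/mol. Finally, going from B3LYP-D3(BJ)/def2-SVP to ωB97X-D/6-311+G(d,p)//B3LYP-D3(BJ)/def2-SVP, in electronic energy in the gas phase, raises the barrier, counted from the separated molecules, by 4.0 kcal/mol.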